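Notes on this cyclobutanone, for later. Look at `C[Si](C)(C)C[C@H:4]1[CH2:9][CH2:2][C:8]1=O` as drawn. The ring has four carbons: C8 is the carbonyl carbon, bonded to C2 and C4, and C9 sits opposite it, also bonded to C2 and C4. C2 and C9 are plain methylene groups. C4 bears one hydrogen and the sole substituent, a trimethylsilylmethyl group, with a single methylene between silicon and C4.

The ring can split two ways, and each way cuts a pair of opposite ring bonds. One is `C[Si](C)(C)C[C@H:4]1[CH2:9][CH2:2][C:8]1=O>>C[Si](C)(C)C[CH:4]=[C:8]=O.[CH2:9]=[CH2:2]`: C4-C9 and C2-C8 break, and the ketene `C[Si](C)(C)CC=C=O` leaves with `C=C`. The other is `C[Si](C)(C)C[C@H:4]1[CH2:9][CH2:2][C:8]1=O>>C[Si](C)(C)C[CH:4]=[CH2:9].O=[C:8]=[CH2:2]`: C2-C9 and C4-C8 break, giving `[CH2:9]=[CH:4]C[Si](C)(C)C` beside the parent ketene `C=C=O`. C4 and its substituent end up in the ketene on the substituted ketene path and in the alkene on the parent ketene path.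

From the structures alone, the forecaster reasoned that both openings would be polarized. It thought that the carbon being cut loose from C8 would take on positive character. On the parent ketene path that carbon would be C4, and the nearby silicon should stabilise that charge. On the substituted ketene path the positive character should fall on the bare C2, with nothing to stabilise it. The forecaster expected that the parent ketene path would have the lower barrier, and it guessed a size for the gap.

Now the barriers. Energies are given in electronic energy at ωB97M-V/def2-TZVP//B3LYP-D3(BJ)/def2-SVP in the gas phase, unless something else is named, and a barrier is counted from the reactant at its lowest located minimum. The blind forecast that the loss of the parent ketene path would have the lower barrier does not hold: the barrier in electronic energy above the reactant at its lowest located minimum at ωB97M-V/def2-TZVP//B3LYP-D3(BJ)/def2-SVP in the gas phase on the loss of a substituted ketene path, 53.0 kcal/mol, is lower than that on the loss of the parent ketene path, 56.2 kcal/mol. As for the size, the blind forecast of 4.0 kcal/mol for the gap by which the loss of the parent ketene path would lie below the other, both barriers taken in electronic energy above the reactant at its lowest located minimum at ωB97M-V/def2-TZVP//B3LYP-D3(BJ)/def2-SVP in the gas phase, came out 7.2 kcal/mol too large. Stated directly, the barrier in electronic energy above the reactant at its lowest located minimum at ωB97M-V/def2-TZVP//B3LYP-D3(BJ)/def2-SVP in the gas phase of the loss of the parent ketene path lies 3.2 kcal/mol above that of the loss of a substituted ketene path. The loss of a substituted ketene path is favoured over the loss of the parent ketene path, of the paths computed. A second pair of barriers comes from the geometry calculations: the barrier in electronic energy above the reactant at its lowest located minimum at B3LYP-D3(BJ)/def2-SVP in the gas phase on the loss of a substituted ketene path, 49.3 kcal/mol, is lower than that on the loss of the parent ketene path, 52.8 kcal/mol. Products next: the reaction energy in electronic energy between the separate, relaxed molecules of the two sides at ωB97M-V/def2-TZVP//B3LYP-D3(BJ)/def2-SVP in the gas phase on the loss of a substituted ketene path, 31.0 kcal/mol, is higher than that on the loss of the parent ketene path, 26.0 kcal/mol.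

What tells the two saddle points apart? By bond order is meant the Wiberg bond order in the IAO basis, by charge the IAO charge, at B3LYP-D3(BJ)/def2-SVP. Start with how far the ring has opened. The mean share of their change in bond order that the two breaking bonds have made at the transition state of the loss of a substituted ketene path, 61%, is larger than that at the transition state of the loss of the parent ketene path, 52%. Along the path, the transition state of the loss of a substituted ketene path is late, while the transition state of the loss of the parent ketene path is central. Now each pair of breaking bonds on its own. At the transition state of the loss of a substituted ketene path, C2-C8 is less advanced than C4-C9. At the transition state of the loss of the parent ketene path, C2-C9 is further along than C4-C8. The two paths are about the same in the charge on C8 and the synchronicity, all at the transition state.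

Next, the ring carbons. The calculation has C4 with a charge of -0.22 e at the transition state of the loss of a substituted ketene path, then C9 with a charge of -0.21 e and C2 with a charge of -0.27 e. It makes C2 the most negative of these carbons, so by this measure the guess that the positive character would fall on C2 on this path does not hold. For the parent ketene it has C2 with a charge of -0.39 e at the transition state of the loss of the parent ketene path, then C9 with a charge of -0.16 e and C4 with a charge of -0.13 e. C9 is the carbon to compare: the charge on C9 at the transition state of the loss of the parent ketene path, -0.16 e, is more positive than that at the transition state of the loss of a substituted ketene path, -0.21 e. Does the barrier go along with the charge on C9 at the transition state?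

In this pair the lower barrier in electronic energy above the reactant at its lowest located minimum at ωB97M-V/def2-TZVP//B3LYP-D3(BJ)/def2-SVP in the gas phase goes with the more negative charge on C9 at the transition state.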